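The bonds to be made and broken are read off the labelled reaction `C[N+:8]([C-:1](F)[CH:4]=[CH2:7])=[CH2:9]>>C[N:8]1[C:1](F)=[CH:4][CH2:7][CH2:9]1`. As drawn, from left to right, this step is a 1,5-electrocyclisation of a C-vinyl azomethine ylide. The reactant `[CH2:7]=[CH:4][C-:1](F)[N+:8](=[CH2:9])C` is one open-chain molecule with formal charges on two neighbouring atoms: positive on N8 and negative on C1. In this molecule, N8 is double-bonded to the methylene end C9, and C4 is double-bonded to the methylene end C7. Fluorine sits on C1, and a methyl group sits on N8. The product `C[N:8]1[CH2:9][CH2:7][CH:4]=[C:1]1F` is one molecule with a five-membered ring containing one nitrogen atom, and it carries no formal charges. The new bond on the product side is C7-C9, a carbon-carbon single bond between the two methylene ends. N8-C9, drawn double in the reactant, drops to a single bond. C4-C7, drawn double in the reactant, drops to a single bond. C1-C4, drawn single in the reactant, rises to a double bond. Throughout this class one molecule becomes another; for both reaction energies the reactant side's energy is taken off the product side's: a difference between the reactant and the product, each at its lowest located minimum; geometries, harmonic frequencies and energies are all computed at B3LYP-D3(BJ)/def2-SVP in the gas phase; each species counts as an ideal gas at 1 atm, 298.15 K. A correction of +3.6 kcal/mol leads from this step's reaction energy of -39.8 kcal/mol in electronic energy to -36.2 kcal/mol in free energy. The entropy term alone comes to +2.0 kcal/mol: as many molecules leave as entered, and what changes is mostly vibration; zero-point energy and thermal enthalpy make up the other +1.6 kcal/mol of the correction. Whatever the class, over 14,077 computed steps in which one molecule becomes another, the largest with 26 non-hydrogen atoms, 0.0 kcal/mol is the median correction, and from -1.7 kcal/mol to +2.8 kcal/mol lie four in five; without a class to go by, the estimate is the electronic reaction energy itself, give or take 2.8 kcal/mol. The 124 steps counted for this class have their median correction at +2.7 kcal/mol, and four in five of the corrections lie between +2.1 kcal/mol and +3.2 kcal/mol; the step told here stands over that range. The class's rule gives a further step's reaction energy in free energy as its electronic reaction energy plus 2.7 kcal/mol, give or take 0.6 kcal/mol, that range's farthest reach from its median; neither margin says how accurate a reaction energy is at this level: each measures the spread of the correction. Worked on this step, the rule by the count of molecules keeps -39.8 kcal/mol; computed: -36.2 kcal/mol; 3.6 kcal/mol apart, outside the count's margin of 2.8 kcal/mol. Worked with the class's median, -39.8 kcal/mol plus 2.7 kcal/mol comes to -37.1 kcal/mol, 0.9 kcal/mol from the computed -36.2 kcal/mol, outside the class's margin of 0.6 kcal/mol; on this step the class's rule is the closer of the two.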